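`COC(OC)[C:4]#[N+:7][S-:6].FC(F)(F)[C:3]#[CH:2]`

A dimethoxymethyl group sits on C4 of the nitrile sulfide `COC(OC)[C:4]#[N+:7][S-:6]`, directly beside N7, and S6 is the terminal atom; N7 carries the formal positive charge and S6 the formal negative charge. A trifluoromethyl group sits on C3 of the alkyne `FC(F)(F)[C:3]#[CH:2]`, and C2 carries a hydrogen. Written in full, the step is `COC(OC)[C:4]#[N+:7][S-:6].FC(F)(F)[C:3]#[CH:2]>>COC(OC)[c:4]1[n:7][s:6][c:3](C(F)(F)F)[cH:2]1`. As drawn, from left to right, this step is a 1,3-dipolar cycloaddition of a nitrile sulfide to an alkyne. The new bonds are C4-C2 and S6-C3. The product carries a five-membered ring in which sulfur and nitrogen are neighbours.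

The forecaster reasoned that the nitrile sulfide was fragile and stored much energy in its weak sulfur-nitrogen linkage. The forecaster expected the conversion into an aromatic ring with two strong new bonds to release that stored energy. The forecaster argued that a reactive nitrile sulfide and an activated alkyne should meet easily. Both partners would still have to bend and lose some pi bonding before any ring stabilization arrived, and that loss should set the barrier.

Energies are given in electronic energy at ωB97M-V/def2-TZVP//B3LYP-D3(BJ)/def2-SVP in the gas phase, unless something else is named, and a barrier is counted from the separated molecules. The calculation gives a 4.9 kcal/mol barrier in electronic energy above the separated molecules at ωB97M-V/def2-TZVP//B3LYP-D3(BJ)/def2-SVP in the gas phase. On the height of the saddle point, the blind forecast of 11.0 kcal/mol for the barrier in electronic energy above the separated molecules at ωB97M-V/def2-TZVP//B3LYP-D3(BJ)/def2-SVP in the gas phase lies 6.1 kcal/mol over the calculated value.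

Zero-point energy comes first and yields a 5.5 kcal/mol barrier in electronic energy with zero-point energy above the separated molecules at ωB97M-V/def2-TZVP//B3LYP-D3(BJ)/def2-SVP in the gas phase. Going from electronic energy to electronic energy with zero-point energy at B3LYP-D3(BJ)/def2-SVP in the gas phase moves the barrier, counted from the separated molecules, by 0.5 kcal/mol, which counts as about the same. The enthalpy of activation is the heat content of the saddle point minus that of the separated reactants, with the thermal energy of motion and the pressure-volume term included on top of the electronic energy. Next comes a 5.3 kcal/mol barrier in enthalpy above the separated molecules at ωB97M-V/def2-TZVP//B3LYP-D3(BJ)/def2-SVP in the gas phase. Going from electronic energy to enthalpy at B3LYP-D3(BJ)/def2-SVP in the gas phase moves the barrier, counted from the separated molecules, by 0.4 kcal/mol, which counts as about the same. The step to free energy brings a 16.8 kcal/mol barrier in free energy (harmonic, 1 atm) above the separated molecules at ωB97M-V/def2-TZVP//B3LYP-D3(BJ)/def2-SVP in the gas phase. Going from electronic energy to free energy (harmonic, 1 atm) at B3LYP-D3(BJ)/def2-SVP in the gas phase raises the barrier, counted from the separated molecules, by 11.9 kcal/mol. A different treatment of the low modes gives an 18.1 kcal/mol barrier in free energy (low modes after Grimme, 1 atm) above the separated molecules at ωB97M-V/def2-TZVP//B3LYP-D3(BJ)/def2-SVP in the gas phase. The standard state comes at the end of this ladder, with a 14.9 kcal/mol barrier in free energy (harmonic, 1 M) above the separated molecules at ωB97M-V/def2-TZVP//B3LYP-D3(BJ)/def2-SVP in the gas phase and a 16.2 kcal/mol barrier in free energy (low modes after Grimme, 1 M) above the separated molecules at ωB97M-V/def2-TZVP//B3LYP-D3(BJ)/def2-SVP in the gas phase.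

The remaining question is where the step leads. The path ends with a reaction energy in electronic energy between the minima at the two ends of the path at B3LYP-D3(BJ)/def2-SVP in the gas phase that comes to -81.8 kcal/mol. The larger basis and newer functional supply a reaction energy in electronic energy between the minima at the two ends of the path at ωB97M-V/def2-TZVP//B3LYP-D3(BJ)/def2-SVP in the gas phase that comes to -90.3 kcal/mol. The separated species show a reaction energy in electronic energy between the separate, relaxed molecules of the two sides at ωB97M-V/def2-TZVP//B3LYP-D3(BJ)/def2-SVP in the gas phase that comes to -94.6 kcal/mol. The blind forecast of -68.0 kcal/mol for the reaction energy in electronic energy between the separate, relaxed molecules of the two sides at ωB97M-V/def2-TZVP//B3LYP-D3(BJ)/def2-SVP in the gas phase lies 26.6 kcal/mol over the calculated value.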